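Problem. Water adds to an unsaturated aldehyde while the vinyl group changes its place: `C=[CH:7][C:8](C)(C)[CH:5]=[O:2].[OH2:9]>>C=[CH:7][CH:5]([OH:2])[C:8](C)(C)[OH:9]`. Energies are given in electronic energy at B3LYP-D3/TZVP in the gas phase, unless something else is named, and a barrier is counted from the separate reactants, each as the data set optimised it on its own. The energies are the RGD1 data set's own, at B3LYP-D3/TZVP; the set assigned the saddle point to this reaction with a trained classifier and reports no path followed from it at a DFT level; bond orders and charges are ours, at B3LYP-D3(BJ)/def2-SVP on the data set's geometries. How high is the barrier, and how long are the five forming and breaking bonds at the transition state?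

Solution. I read the structures before anything else. In the reactant `C=[CH:7][C:8](C)(C)[CH:5]=[O:2]`, C8 is a quaternary carbon that carries two methyl groups, the vinyl carbon C7 and the aldehyde carbon C5, and C5 is double-bonded to O2. The partner `[OH2:9]` brings O9 and H9. In the product `C=[CH:7][CH:5]([OH:2])[C:8](C)(C)[OH:9]`, C7 is attached to C5, O9 is attached to C8, and the former H9 is attached to O2.

That gives the bookkeeping. C5-C7 forms, C8-O9 forms and O2-H9 forms. C8-C7 breaks and O9-H9 breaks. C5-O2 drops to a single bond. C5 and C8 are bonded on both sides of the equation, so the vinyl group shifts between neighbouring carbons. Counting round the atoms O2, C5, C8, O9 and H9, with C7 bridging C5 and C8, the reacting atoms form a ring of six.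

Now the open questions. How far has the vinyl shift come at the saddle point, and how far the water part? For the meaning of what comes next: charges are IAO charges and bond orders are Wiberg bond orders in the IAO basis, at B3LYP-D3(BJ)/def2-SVP on the data set's geometries. For the vinyl shift, C5-C7 has made 83% of its change in bond order at the transition state, and C8-C7 has made 83% of its change in bond order. For the water part, C8-O9 has made 16% of its change in bond order, while O2-H9 has made 24% of its change in bond order and O9-H9 has made 24% of its change in bond order. Setting the carbon shift beside the oxygen attack: C8-C7 is further along than C8-O9 at the transition state.

What is left of the carbonyl bond? The calculation gives C5-O2 with a bond order of 1.17 at the transition state.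

C8 has given up its vinyl group and holds O9 at a distance, so where does the charge sit? The calculation gives C8 with a charge of 0.27 e and O2 with a charge of -0.66 e.

How evenly do the changes run, and where does the saddle point stand between the two sides? The calculation gives a synchronicity of 0.60 at the transition state, and this is a central transition state.

What do the distances look like? The saddle point shows C5-C7 at 1.57 Å and C8-O9 at 2.41 Å and O2-H9 at 1.57 Å and C8-C7 at 2.24 Å and O9-H9 at 1.03 Å at the transition state.

Finally the energies. How high is the climb? The calculation gives a barrier of 51.0 kcal/mol in electronic energy at B3LYP-D3/TZVP in the gas phase (above the separate reactants, each as the data set optimised it on its own). How do the two sides compare? It gives a reaction energy of -6.1 kcal/mol in electronic energy at B3LYP-D3/TZVP in the gas phase (between the molecules of the two sides, each as the data set optimised it on its own). For the way back it gives a reverse barrier of 57.1 kcal/mol in electronic energy at B3LYP-D3/TZVP in the gas phase (above the product as the data set optimised it on its own).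

The answer: a barrier of 51.0 kcal/mol in electronic energy at B3LYP-D3/TZVP in the gas phase (above the separate reactants, each as the data set optimised it on its own); C5-C7 at 1.57 Å and C8-O9 at 2.41 Å and O2-H9 at 1.57 Å and C8-C7 at 2.24 Å and O9-H9 at 1.03 Å at the transition state.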